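In `C[CH:8]=[O:4].C#[C:9][NH:3]C>>C#[C:9][O:4][CH:8](C)[NH:3]C` the bonds to be made are N3-C8 and C9-O4, and the bond to be broken is N3-C9. Steps of two public data sets, computed anew, with the same pattern of forming, breaking and order-changing bonds between the same elements make up its class. The reactants are two small neutral molecules, and neither holds a ring. One is acetaldehyde: C8 carries a methyl group and a hydrogen and is double-bonded to O4, and O4 has no other neighbour. The other is a secondary amine with an ethynyl group on its nitrogen: N3 carries a methyl group, a hydrogen and C9. C9 is the inner carbon of a carbon-carbon triple bond, and the unlabelled outer carbon of that triple bond bears one hydrogen. Seen from N3, the step is an exchange of carbon neighbours: N3-C9 breaks and N3-C8 forms, while the methyl group and the hydrogen on N3 stay where they are drawn. Seen from the carbonyl group, C8-O4 drops to a single bond, and C9-O4 forms at the oxygen. The ethynyl group thus passes from nitrogen to oxygen, and its triple bond is drawn on both sides of the reaction. At the saddle point the reacting atoms N3, C8, O4 and C9 form a ring of four atoms. The product is open-chain: C8 now bears a methyl group, a hydrogen, O4 and N3, O4 links C8 to the ethynyl group as an ether oxygen, and N3 remains a secondary amine nitrogen, now bound to C8. Barriers from the separated molecules, in electronic energy, in the gas phase, on geometries optimised at B3LYP-D3(BJ)/def2-SVP. This step's barrier reads 44.1 kcal/mol at M06-2X/def2-TZVP and 43.0 kcal/mol at ωB97M-V/def2-TZVP, a move by -1.1 kcal/mol. Of its class 121 steps are computed alike: for them that move has a median of -1.0 kcal/mol, and eight of ten lie between -2.4 kcal/mol and -0.1 kcal/mol: this step lies inside that span. What to allow for on a next step of this class computed alike: 1.4 kcal/mol around the barrier at M06-2X/def2-TZVP with the class's median added, as in eight of ten or more of these steps. On this step itself 44.1 kcal/mol with the median added gives 43.1 kcal/mol, 0.1 kcal/mol from the 43.0 kcal/mol at ωB97M-V/def2-TZVP: within that allowance; with nothing added the two barriers lie 1.1 kcal/mol apart; this step is itself among the 121 steps counted.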